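I read the drawing first: `CS[C:5](=[S:7])[O:2][C@@H:8](C(N)=O)[CH3:9]>>CS[C:5]([SH:7])=[O:2].NC(=O)[CH:8]=[CH2:9]`. C8 carries the amide group, O2 and a hydrogen. C9 sits next to C8 as a methyl carbon, and H9 is one of its hydrogens. O2 joins C8 to C5. C5 carries S7 as a double-bonded sulfur, and it also carries a methylsulfanyl group.

As drawn, from left to right, this step is a Chugaev elimination.

Now I commit to the bookkeeping. H9-S7 forms. H9-C9 breaks. C8-O2 breaks. That makes one bond made and two broken. C9-C8 gains double-bond character. O2-C5 rises to a double bond. C5-S7 drops to a single bond. The atoms H9, S7, C5, O2, C8 and C9 make up a ring of six at the transition state.

What would one expect from these structures? The forecaster reasoned that S7 would take H9 from C9 in the same cyclic transition state in which C8-O2 would break. The forecaster expected a single stage through one saddle point, with no intermediate. It argued that C8-O2 would stretch ahead of the hydrogen transfer. It reasoned that the sulfur is a weak base, so that the transfer of H9 would lag. The forecaster thought that the amide on C8 would pull the two motions closer together, but it still judged C8-O2 to be the more advanced bond. The transition state should lie roughly midway, in the forecaster's view. The forecaster judged that the amide would raise the barrier slightly, and that conjugation in the growing double bond would partly offset this. The forecaster concluded with a number for the barrier.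

I move along the path now, from the reactant end. Energies are given in electronic energy at B3LYP-D3(BJ)/def2-SVP in the gas phase, unless something else is named, and a barrier is counted from the minimum at the reactant end of the path. Charges are IAO charges and bond orders are Wiberg bond orders in the IAO basis. I watch H9-S7, H9-C9 and C8-O2 near the start. At 5% of the stretch of the path in which the bonds change the electronic energy at B3LYP-D3(BJ)/def2-SVP in the gas phase is 19.3 kcal/mol above the minimum at the reactant end of the path, with H9-S7 at 2.24 Å (bond order 0.05), H9-C9 at 1.09 Å (0.90), C8-O2 at 1.60 Å (0.80).

Where does the transition state lie? The transition state comes at 62% of the stretch of the path in which the bonds change. The blind forecast that the transition state would be central holds: judged by how far the bond changes have come at the transition state, 46% on average (under 40% early, over 60% late), the transition state is central; the per cent of the stretch says where it lies on the way, which is another measure.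

How high is the climb? It comes out as a barrier of 42.6 kcal/mol in electronic energy above the minimum at the reactant end of the path at ωB97M-V/def2-TZVP//B3LYP-D3(BJ)/def2-SVP in the gas phase. Next to it stands a barrier of 35.6 kcal/mol in electronic energy above the minimum at the reactant end of the path at B3LYP-D3(BJ)/def2-SVP in the gas phase. The blind forecast of 33.0 kcal/mol for the barrier in electronic energy above the minimum at the reactant end of the path at B3LYP-D3(BJ)/def2-SVP in the gas phase came out 2.6 kcal/mol too low.

Which bond moves first, C8-O2 or H9-C9? The blind forecast that C8-O2 would change before H9-C9 along the path holds: along the path H9-C9 lags behind C8-O2. C8-O2 reaches half of its change at 47% of the stretch of the path in which the bonds change, and H9-C9 reaches half of its change at 70% of that stretch.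

And H9-S7 against C8-O2? Along the path H9-S7 lags behind C8-O2. H9-S7 reaches half of its change at 71% of the stretch of the path in which the bonds change.

How many stages does the path run in? The blind forecast that the path would run in one stage holds: the path has a single stage.

Past the saddle point I look at the same three bonds again. At 75% of the stretch of the path in which the bonds change the electronic energy at B3LYP-D3(BJ)/def2-SVP in the gas phase is 32.7 kcal/mol above the minimum at the reactant end of the path, with H9-S7 at 1.58 Å (bond order 0.59), H9-C9 at 1.47 Å (0.33), C8-O2 at 2.21 Å (0.13). The point at 75% of that stretch is not the path's end: its energy stands 26.9 kcal/mol above the minimum at the product end of the path. The calculation gives a 5.8 kcal/mol reaction energy in electronic energy between the minima at the two ends of the path at B3LYP-D3(BJ)/def2-SVP in the gas phase.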